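I start with the bonds. `C=CC[N+:3](=[CH2:4])[O-:1]` meets `CC(C)(C)[C:5]#[CH:2]`, and two new bonds have to form: C4 must bond to one alkyne carbon and O1 to the other. The alkyne carbons are C2 and C5. No bond has to break outright. C4-N3 drops to a single bond. C2-C5 drops to a double bond.

Now I read the atoms. C4 is a methylene carbon on N3. O1 carries the negative charge as drawn, and N3 the positive charge. C2 carries a hydrogen. C5 carries the tert-butyl group. N3 also carries the allyl chain, and that chain has no labels on it. I leave it aside.

The alkyne has two ends. The other molecule has two ends as well. That gives two ways of pairing them, and I write down both.

One way is `C=CC[N+:3](=[CH2:4])[O-:1].CC(C)(C)[C:5]#[CH:2]>>C=CC[N:3]1[CH2:4][CH:2]=[C:5](C(C)(C)C)[O:1]1`. Here C4-C2 forms and O1-C5 forms. The carbon with the tert-butyl group ends up on O1, and I call this the substituted carbon at oxygen path.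

The other way is `C=CC[N+:3](=[CH2:4])[O-:1].CC(C)(C)[C:5]#[CH:2]>>C=CC[N:3]1[CH2:4][C:5](C(C)(C)C)=[CH:2][O:1]1`. Here C4-C5 forms and O1-C2 forms. The carbon with the tert-butyl group ends up on C4, and this is the substituted carbon at carbon path.

The two products are `C=CCN1CC=C(C(C)(C)C)O1` and `C=CCN1CC(C(C)(C)C)=CO1`. Each holds a five-membered ring. They differ in the order of the ring atoms and in where the tert-butyl group stands.

I fix one convention now. By bond order is meant the Wiberg bond order in the IAO basis, at B3LYP-D3(BJ)/def2-SVP.

So what is open? How far has each new bond come at each transition state? How high is each barrier? Which path has the lower one? I leave these open and walk each path in turn.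

I take the substituted carbon at oxygen path. At its saddle point the reacting atoms form a ring of five atoms. The optimised structure has C4-C2 at 2.17 Å and O1-C5 at 2.25 Å at the transition state of the substituted carbon at oxygen path. Taking the bond orders next, C4-C2 stands at 35% of its change in bond order, and O1-C5 stands at 25% of its change in bond order.

Now the substituted carbon at carbon path. The reacting atoms again form a ring of five atoms, with C5 now paired to C4 and C2 paired to O1. Its saddle point has C4-C5 at 2.23 Å and O1-C2 at 2.12 Å at the transition state of the substituted carbon at carbon path. Turning to the bond orders here, C4-C5 stands at 33% of its change in bond order, and O1-C2 stands at 29% of its change in bond order.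

I have both structures. Now I need the heights. The level is ωB97M-V/def2-TZVP//B3LYP-D3(BJ)/def2-SVP in the gas phase, the energies are given in electronic energy and a barrier is counted from the separated molecules, unless something else is named. Both paths start from the same two molecules, and I set their barriers side by side: from the substituted carbon at oxygen path to the substituted carbon at carbon path the barrier in electronic energy above the separated molecules at ωB97M-V/def2-TZVP//B3LYP-D3(BJ)/def2-SVP in the gas phase goes up by 2.5 kcal/mol, from 11.1 kcal/mol to 13.6 kcal/mol. That settles the question of the fork. The substituted carbon at oxygen path is favoured over the substituted carbon at carbon path, of the paths computed.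

Next I ask what sets the two transition states apart. Where on its path does each one stand? The transition state is early in both paths. And how do the two new bonds of the second path compare with each other? At the transition state of the substituted carbon at carbon path, C4-C5 and O1-C2 are about equally far along.

Then I go to the far end of each path, where both rings are closed. How do the two products compare? The reaction energy in electronic energy between the separate, relaxed molecules of the two sides at ωB97M-V/def2-TZVP//B3LYP-D3(BJ)/def2-SVP in the gas phase on the substituted carbon at carbon path, -49.9 kcal/mol, is higher than that on the substituted carbon at oxygen path, -53.1 kcal/mol.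

I close with the barriers from the method that built the geometries: the barrier in electronic energy above the separated molecules at B3LYP-D3(BJ)/def2-SVP in the gas phase on the substituted carbon at carbon path, 8.8 kcal/mol, is higher than that on the substituted carbon at oxygen path, 5.8 kcal/mol.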